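Look at the whole step first: `[Ni:3](<-[C:6]1N(CCN1c1c(cc(cc1C)C)C)c1c(C)cc(cc1C)C)([Cl:5])[CH2:1][CH2:4]c1c(ccc(c1)C)-c1nnc(o1)SCCCC(O)=O>>[NiH:3]<-1([Cl:5])(<-[CH:4](c2c(ccc(C)c2)-c2nnc(o2)SCCCC(=O)O)=[CH2:1]1)<-[C:6]1N(CCN1c1c(cc(cc1C)C)C)c1c(cc(cc1C)C)C`. Put your finger on the carboxylic acid at the far end of the tail. From there you pass a chain of three methylene groups and reach a sulfur atom, which is bonded to a five-membered oxadiazole ring. That ring is bonded to a benzene ring, which also carries a methyl group and, on the carbon next to the oxadiazole, the carbon C4. C4 holds H4 and is bonded to C1, and C1 is bonded to the nickel, Ni3. Behind both geometries and energies stands OrbMol v2 (a neural network potential). What sits on the metal? In the starting complex Ni3 carries a dimesityl imidazolidinylidene carbene and chloride. By the drawing, Ni3-H4 forms, and C4-H4 breaks; C4 joins Ni3 as part of the bound alkene. The step is the loss of a beta hydrogen from a nickel alkyl to the metal. Though it is not drawn, at the start H4 and C4 are already held by Ni3, an agostic contact.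

The forecaster was given the drawing, the kind of step, the method and a note on the starting form, and no number. The forecaster began from the agostic contact and judged the start already well advanced along the path, with no rotation or ligand loss needed, so the barrier was taken to come mostly from stretching a weakened bond and moving H4 fully onto Ni3. The forecaster then reasoned that the strongly donating carbene, sharing an axis with C1, weakened the alkyl bond and pushed the complex towards the side-on alkene, while the weakly donating chloride gave the emerging hydride a comfortable seat across the metal. The chloride also seemed to leave the metal less electron-hungry than a cationic relative, which kept the agostic hold moderate and the start not overly stabilised. The forecaster judged the aryl group on C4 helpful, as that carbon was becoming part of an alkene joined to the ring and could carry developing positive charge, with the electron-withdrawing oxadiazole offsetting this only a little. The mesityl arms were thought to help the compact saddle point only mildly, and the acid tail was dismissed as a spectator. The forecaster therefore settled on a small barrier and a saddle point fairly early to central, with Ni3-H4 lying between the agostic contact and the final hydride distance.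

What did the calculation find for the starting contact? In the reactant form C4-H4 stands at 1.22 Å. Ni3-C4 is 2.12 Å in the reactant form. Now follow H4 onto the metal. Ni3-H4 is 1.62 Å in the reactant form, 1.44 Å at the transition state and 1.44 Å in the product form. How did the forecast fare on that contact? The guess for Ni3-H4 at the saddle, 1.52 Å, ended up 0.08 Å too long. The saddle-point length of C4-H4 is left out, as the method fixes it less well. Which bonds move with it? In the reactant form Ni3-C1 is 1.88 Å, at the transition state 2.00 Å. C1-C4 passes from 1.48 Å in the reactant form to 1.40 Å at the saddle and to 1.36 Å in the product form. And the other two ligands? Ni3-C6 reads 1.90 Å at the saddle point, against 1.95 Å in the reactant form and 1.86 Å in the product form. Ni3-Cl5 runs from 2.18 Å through 2.23 Å at the saddle point to 2.26 Å. On Ni3, C1 lies opposite C6 at the start and the former H4 opposite Cl5 at the end, and no rearranged form was computed.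

Now turn to the energy. OrbMol v2 was fitted to ωB97M-V/def2-TZVPD; a small network taught at this level on similar steps corrected the electronic energies. The complex was taken as a singlet throughout. Gas-phase electronic energy is meant, measured from the starting form. The step needs a climb of 3.0 kcal/mol to the saddle point. One initial conformer stands behind the barrier. And the forecast on the energy? The guess for the barrier, 4.5 kcal/mol, came out 1.5 kcal/mol too high. Where does the step finish? The end lies at 0.7 kcal/mol against the start, which counts as level. In one direction, forward or back, the barrier lies near the error of the method. Electronic energies include no zero-point energy, and a hydrogen moves in this step.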